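An acetyl group on the oxygen at one end of a straight five-carbon chain is what the left side of this reaction shows, and the right side has a pentene and acetic acid: `CCC[CH2:6][CH2:9][O:7][C:4](C)=[O:1]>>CCC[CH:6]=[CH2:9].C[C:4](=[O:7])[OH:1]`.

As drawn, from left to right, this step is an ester pyrolysis (syn elimination of an acid from a carboxylic or carbonic ester).

The chain end, C9, is a methylene carbon that bears the ester oxygen O7 and is joined to C6. C6 is the next methylene along the chain. It carries H6, a second hydrogen and a propyl group, which holds the remaining three carbons of the chain. O7 is bonded to C4, the carbonyl carbon of the ester, and C4 also bears a methyl group and the carbonyl oxygen O1. The chain has no branch and no double bond, and O7 is the only heteroatom on C6 or C9.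

The hydrogen to watch is H6, drawn on carbon at one side and on oxygen at the other. The H6-C6 bond breaks and the new H6-O1 bond forms, which makes O1 the hydroxyl oxygen of acetic acid. The C9-O7 bond breaks, and this parts the five-carbon chain from the acetyl portion. C6-C9 rises to a double bond, leaving C9 as a terminal methylene and C6 with one hydrogen and the propyl group. O7-C4 rises to a double bond, and C4-O1 drops to a single bond, so the two oxygens on C4 trade places: O7 is now the carbonyl oxygen. The methyl group on C4 and the propyl group on C6 have no bond on the list of changes. At the saddle point the reacting atoms H6, C6, C9, O7, C4 and O1 form a ring of six atoms.

Both barriers count from the reactant at its lowest located minimum, at B3LYP-D3(BJ)/def2-SVP, with geometries and harmonic frequencies of that level, as an ideal gas at 298.15 K and 1 atm; in this class one molecule passes through the saddle point. Added here are the changes in zero-point energy and thermal enthalpy and the entropy term, which is minus the temperature times the change in entropy. A correction of -5.8 kcal/mol leads from 48.7 kcal/mol in electronic energy to 42.9 kcal/mol in free energy. One molecule keeps its translation and nearly all its rotation: the entropy term alone comes to -0.8 kcal/mol. 208 reactions counted for the class: a median correction of -4.8 kcal/mol, four in five between -5.8 kcal/mol and -3.8 kcal/mol; here it lies at the lower end of that range. Among these reactions a correction of -4.8 kcal/mol brought the electronic barrier to the one in free energy, within a margin of 1.0 kcal/mol, in at least four cases in five. For this reaction the median correction gives 43.9 kcal/mol, the computed barrier 42.9 kcal/mol: a gap of 1.0 kcal/mol, inside the margin.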